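Two bonds have to be made in `Cl[C:8]#[N+:6][O-:5].[CH2:1]=[O:7]>>Cl[C:8]1=[N:6][O:5][CH2:1][O:7]1`: C8-O7 and O5-C1. What has to give way to make room for them? C8-N6 is drawn triple on the left and double on the right, and O7-C1 drops to a single bond. Nothing comes off either molecule, and the chlorine stays on C8. The formal charges on N6 and O5 are gone in the drawn product. Walk round that product and you count a ring of five atoms: C8, N6, O5, C1, O7.

As drawn, from left to right, this step is a 1,3-dipolar cycloaddition of a nitrile oxide to a carbonyl group.

At the saddle point the reacting atoms form a ring of five atoms. That saddle point and the minima on both sides were optimised at B3LYP-D3(BJ)/def2-SVP, and every other level you meet today is a single point on those geometries. What is open? How high is the barrier, what is the reaction energy, and how far does each number differ from level to level?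

Barriers are counted from the separated molecules; unless something else is named they are given in electronic energy, in the gas phase, at B3LYP-D3(BJ)/def2-SVP. For this step the calculation gives a barrier in electronic energy above the separated molecules at B3LYP-D3(BJ)/def2-SVP in the gas phase that comes to 6.0 kcal/mol. Across the reaction arrow you find a -42.4 kcal/mol reaction energy in electronic energy between the separate, relaxed molecules of the two sides at B3LYP-D3(BJ)/def2-SVP in the gas phase.

Now the other levels, one name at a time. Take B3LYP/def2-SVP next, the same name and basis set with the dispersion term left out. What comes out for the step? You get a barrier in electronic energy above the separated molecules at B3LYP/def2-SVP//B3LYP-D3(BJ)/def2-SVP in the gas phase that comes to 9.4 kcal/mol. The two sides stand at a -39.4 kcal/mol reaction energy in electronic energy between the separate, relaxed molecules of the two sides at B3LYP/def2-SVP//B3LYP-D3(BJ)/def2-SVP in the gas phase. Set against B3LYP-D3(BJ)/def2-SVP, B3LYP/def2-SVP//B3LYP-D3(BJ)/def2-SVP raises the barrier, counted from the separated molecules, by 3.4 kcal/mol, both in electronic energy in the gas phase.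

Now change one thing, the basis set, and you arrive at B3LYP-D3(BJ)/def2-TZVP. Here you have a barrier in electronic energy above the separated molecules at B3LYP-D3(BJ)/def2-TZVP//B3LYP-D3(BJ)/def2-SVP in the gas phase that comes to 7.2 kcal/mol. Across the arrow stands a -40.2 kcal/mol reaction energy in electronic energy between the separate, relaxed molecules of the two sides at B3LYP-D3(BJ)/def2-TZVP//B3LYP-D3(BJ)/def2-SVP in the gas phase. Set against B3LYP-D3(BJ)/def2-SVP, B3LYP-D3(BJ)/def2-TZVP//B3LYP-D3(BJ)/def2-SVP raises the barrier, counted from the separated molecules, by 1.2 kcal/mol, both in electronic energy in the gas phase.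

On to another functional, taken with two basis sets. What does M06-2X/6-311+G(d,p) give? The answer is a barrier in electronic energy above the separated molecules at M06-2X/6-311+G(d,p)//B3LYP-D3(BJ)/def2-SVP in the gas phase that comes to 9.6 kcal/mol. The step as a whole comes out with a -50.4 kcal/mol reaction energy in electronic energy between the separate, relaxed molecules of the two sides at M06-2X/6-311+G(d,p)//B3LYP-D3(BJ)/def2-SVP in the gas phase. Set against B3LYP-D3(BJ)/def2-SVP, M06-2X/6-311+G(d,p)//B3LYP-D3(BJ)/def2-SVP raises the barrier, counted from the separated molecules, by 3.6 kcal/mol, both in electronic energy in the gas phase.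

And M06-2X/def2-TZVP? There you read off a barrier in electronic energy above the separated molecules at M06-2X/def2-TZVP//B3LYP-D3(BJ)/def2-SVP in the gas phase that comes to 10.7 kcal/mol. Its counterpart for the two sides is a -49.1 kcal/mol reaction energy in electronic energy between the separate, relaxed molecules of the two sides at M06-2X/def2-TZVP//B3LYP-D3(BJ)/def2-SVP in the gas phase. Set against B3LYP-D3(BJ)/def2-SVP, M06-2X/def2-TZVP//B3LYP-D3(BJ)/def2-SVP raises the barrier, counted from the separated molecules, by 4.8 kcal/mol, both in electronic energy in the gas phase.

One name remains, ωB97X-D/def2-TZVP. You meet a barrier in electronic energy above the separated molecules at ωB97X-D/def2-TZVP//B3LYP-D3(BJ)/def2-SVP in the gas phase that comes to 10.8 kcal/mol. Beside it stands a -45.6 kcal/mol reaction energy in electronic energy between the separate, relaxed molecules of the two sides at ωB97X-D/def2-TZVP//B3LYP-D3(BJ)/def2-SVP in the gas phase. Set against B3LYP-D3(BJ)/def2-SVP, ωB97X-D/def2-TZVP//B3LYP-D3(BJ)/def2-SVP raises the barrier, counted from the separated molecules, by 4.8 kcal/mol, both in electronic energy in the gas phase.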